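What do the two molecules of this step become, and which bonds between their labelled atoms change? In the reaction as drawn, `[CH2:3]=[O+:5][O-:2].O=C1CCC[CH:1]=[C:6]1F>>O=C1CCC[C@@H:1]2[O:2][O:5][CH2:3][C@:6]12F`, fluorine sits on C6 and a ketone carbon is bonded to C6. The step drawn here, read from left to right, is a 1,3-dipolar cycloaddition of a carbonyl oxide to an alkene.

The left side holds two molecules. The carbonyl oxide is a chain of three atoms: C3, a methylene end, is double-bonded to O5, which carries a formal positive charge, and O5 is singly bonded to O2, which carries a formal negative charge. The alkene is a six-membered carbon ring that holds the ketone, with its double bond between C6 and C1; C1 bears one hydrogen and is bonded to a ring methylene. The right side holds one molecule with two fused rings and no formal charges. C3-C6 and O2-C1 are the two new bonds. No bond is gone: C3-O5 drops to a single bond, and C6-C1 drops to a single bond. The new ring has five members, C1, O2, O5, C3 and C6, and shares C6-C1 with the six-membered ring. C1 and C6 are drawn as stereocentres in the product.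

By reaction energy is meant the difference between the separate, relaxed molecules of the two sides; the energies are electronic, in the gas phase; one set of geometries, optimised at B3LYP-D3(BJ)/def2-SVP, serves both levels. From B3LYP-D3(BJ)/def2-SVP to B3LYP-D3(BJ)/def2-TZVP this step's reaction energy goes from -62.5 kcal/mol to -55.0 kcal/mol, a shift of +7.5 kcal/mol. Among the 241 steps counted for this class, the same change of level shifts the reaction energy by +7.1 kcal/mol in the median, by +6.5 kcal/mol to +8.1 kcal/mol in eight of ten; among those counted, this step lies inside that span. For a further step of this class, the estimate of the reaction energy at B3LYP-D3(BJ)/def2-TZVP is the value at B3LYP-D3(BJ)/def2-SVP plus 7.1 kcal/mol, with a margin of 1.0 kcal/mol, as far as that span reaches from the median; what the margin covers is the shift's spread among the counted steps, not the error of either level. This step by the rule: -62.5 kcal/mol plus 7.1 kcal/mol comes to -55.4 kcal/mol; the calculation at B3LYP-D3(BJ)/def2-TZVP has -55.0 kcal/mol; the difference, 0.4 kcal/mol, is inside the margin. This step's reaction energy is better taken from ωB97M-V/def2-TZVP, which on the same geometries gives -66.9 kcal/mol.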